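`Clc1ccccc1C[S:8][O:7][CH2:4][C:5]#[CH:1]`

An ortho-chlorobenzyl group sits on sulfur S8 and a propargyl chain on oxygen O7 in the reaction `Clc1ccccc1C[S:8][O:7][CH2:4][C:5]#[CH:1]>>Clc1ccccc1C[S@@:8]([CH:1]=[C:5]=[CH2:4])=[O:7]`. The step drawn here, read from left to right, is a [2,3]-sigmatropic rearrangement of a propargylic sulfenate to an allenyl sulfoxide. In the reactant, S8 has two single bonds, one to the benzylic methylene carbon and one to O7. O7 is joined to the methylene carbon C4, C4 to the alkyne carbon C5, and C5 by a triple bond to the terminal carbon C1, which bears one hydrogen. The product is a sulfoxide: S8 carries the ortho-chlorobenzyl group, an oxygen and an allenyl group, and it is drawn as a stereocentre. The allene unit runs from C1 through the central carbon C5 to the methylene end C4. C1-S8 forms, a new bond between sulfur and the terminal carbon of the former alkyne. C4-O7 breaks, and O7 is then bonded to S8 alone. O7-S8 rises to a double bond, and C5-C4 rises to a double bond. C1-C5 is a triple bond in the reactant and a double bond in the product. At the transition state, the reacting atoms form a ring of five atoms. Each reaction energy is taken between the reactant and the product, each at its lowest located minimum; both levels are run on one set of geometries, from B3LYP-D3(BJ)/def2-SVP; the comparison is of electronic energies in the gas phase. At B3LYP-D3(BJ)/def2-SVP this step's reaction energy is 1.4 kcal/mol; at B3LYP-D3(BJ)/def2-TZVP it is -9.9 kcal/mol; that is a shift of -11.3 kcal/mol; so the reaction energy changes sign with the level. Among the 89 steps counted for this class, shifts run from -12.8 kcal/mol to -11.3 kcal/mol in eight cases of ten, with a median of -11.8 kcal/mol; this step is among those counted and lies at the upper end of that span. With a further step of this class in hand, its reaction energy at B3LYP-D3(BJ)/def2-SVP less 11.8 kcal/mol stands for the one at B3LYP-D3(BJ)/def2-TZVP, with a margin of 1.0 kcal/mol (how far the span above reaches from its median); that margin is on the change of level alone. On this step: 1.4 kcal/mol less 11.8 kcal/mol gives -10.4 kcal/mol, against -9.9 kcal/mol at B3LYP-D3(BJ)/def2-TZVP, 0.5 kcal/mol away, inside the margin.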